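`O=C1CC[N+:5](=[CH2:1])[N-:9]1.Brc1ccc([C:2]#[CH:3])cc1>>O=C1CC[N:5]2[CH2:1][C:2](c3ccc(Br)cc3)=[CH:3][N:9]12`

`O=C1CC[N+:5](=[CH2:1])[N-:9]1.Fc1c(F)c(F)c([C:2]#[CH:3])c(F)c1F>>O=C1CC[N:5]2[CH2:1][C:2](c3c(F)c(F)c(F)c(F)c3F)=[CH:3][N:9]12`

The pair shown is made of two reactions of a single class: each time, from left to right as drawn, a 1,3-dipolar cycloaddition of an azomethine imine to an alkyne.

The 4-bromophenyl member and the pentafluorophenyl member differ in one group: the aryl ring on the alkyne carbon C2. In the 4-bromophenyl member this ring carries one bromine, para to the bond to C2, and four hydrogens; in the pentafluorophenyl member all five remaining ring positions carry fluorine.

On the left-hand side of each reaction stand two molecules. One is a five-membered ring of N5, N9, a carbonyl carbon and two methylene carbons, with the exocyclic methylene carbon C1 doubly bonded to N5; N5 bears the positive formal charge and N9 the negative one. The other is a terminal alkyne, with its triple bond C2-C3 and a hydrogen on C3. On the right-hand side stands one molecule, a bicycle of two five-membered rings that share the bond between N5 and N9; the new ring runs through N5, C1, C2, C3 and N9.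

The bonds C1-C2 and N9-C3 form, and no bond breaks as drawn. C1-N5 drops to a single bond, C2-C3 drops to a double bond, and the formal charges on N5 and N9 are gone. The changed group stands directly on C2, an atom whose bonds change: on the left an alkyne carbon, on the right a ring carbon bonded to C1 and doubly bonded to C3. The bromine and the fluorines lie further off, on the aryl ring itself.

For both members the reaction energy is taken between the separate, relaxed molecules of the two sides, right-hand side less left-hand side; the four reaction energies are electronic energies, computed at B3LYP-D3(BJ)/def2-SVP; the structures of reactants and products were optimised once, in the gas phase, and both media use them; reaction energies are ranked with their signs, the more negative being the lower, and not ranked at 1.0 kcal/mol or less apart. The 4-bromophenyl member's reaction energy in the gas phase amounts to -62.3 kcal/mol, the pentafluorophenyl member's to -64.4 kcal/mol; the difference comes to 2.1 kcal/mol, and the lower value belongs to the pentafluorophenyl member. The reaction energies in a conductor-like polarizable continuum model of acetonitrile are -54.6 kcal/mol (the 4-bromophenyl member) and -55.5 kcal/mol (the pentafluorophenyl member); the two differ by 0.9 kcal/mol: too close to call. The difference, the pentafluorophenyl member's reaction energy less the 4-bromophenyl member's, is itself a reaction energy: that of a formal exchange, the pentafluorophenyl member's reaction run forwards and the 4-bromophenyl member's run backwards. The shifts from the gas phase to the conductor-like model of acetonitrile are +7.7 kcal/mol (the 4-bromophenyl member) and +8.9 kcal/mol (the pentafluorophenyl member); the difference reads -2.1 kcal/mol in the gas phase and -0.9 kcal/mol in the conductor-like model of acetonitrile and so changes by 1.2 kcal/mol. For this class the count runs over 263 pairs, which draw on 257 reactions: a pair's difference changes by a median of 0.6 kcal/mol, against 5.7 kcal/mol for a reaction energy alone, both as sizes; in eight pairs out of ten the change is 1.3 kcal/mol or less; a lower member can be named in the gas phase in 197 pairs: in the conductor-like model of acetonitrile the same member is lower in 179, the other in none, and the call is too close in 18; this pair is one of the pairs counted for the class. In the case of one more pair from this class, the difference in the gas phase serves as the estimate in the conductor-like model of acetonitrile, to within 1.3 kcal/mol eight times out of ten; of the 197 ranked pairs the ranking survives in 179; one reaction energy alone shifts by 5.7 kcal/mol in the median, at least double the 0.6 kcal/mol of a difference; the accuracy of the continuum model is not what these counts test. For this pair the rule is off by 1.2 kcal/mol, a miss within the 1.3 kcal/mol that covers eight pairs in ten; the pentafluorophenyl member lies lower in the gas phase, while in the conductor-like model of acetonitrile no lower member can be named.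

How often such an estimate holds was counted on some computed cases of the class; for further cases it may hold less often.

With the geometries unchanged, a better level, ωB97M-V/def2-TZVP, gives gas-phase reaction energies of -59.3 kcal/mol for the 4-bromophenyl member and -60.8 kcal/mol for the pentafluorophenyl member.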